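`C[B-:8](C)([CH2:3][CH:6]=[CH2:7])[N+:5](C)=[CH2:1]`

The ring in which the bonds change has six atoms at the saddle point, C1, N5, B8, C3, C6 and C7, arranged in a chair, in the step `C[B-:8](C)([CH2:3][CH:6]=[CH2:7])[N+:5](C)=[CH2:1]>>C[B:8](C)[N:5](C)[CH2:1][CH2:7][CH:6]=[CH2:3]`. The step drawn here, read from left to right, is a transfer of the allyl group from boron to the imine carbon within the adduct of an allylborane with an imine, over a ring of six, giving an aminoborane. In the reactant, B8 carries a formal negative charge and bears two methyl groups, N5 and the allyl methylene C3. The allyl chain runs from C3 to C6, which is joined by a double bond to the terminal methylene C7. N5 carries a formal positive charge, bears one methyl group and is joined by a double bond to the methylene C1, the imine carbon. C7-C1 forms and C3-B8 breaks. C7-C6 drops to a single bond, C6-C3 rises to a double bond, and N5-C1 drops to a single bond. In the product, C1 is a methylene bearing N5 and C7, C3 is the terminal methylene of the double bond, and B8, now bonded to three atoms, and N5 carry no formal charge. Measured from the reactant at its lowest located minimum, the two barriers share one level, B3LYP-D3(BJ)/def2-SVP, which also gave geometries and harmonic frequencies; the gas counts as ideal, 1 atm, 298.15 K; in this class one molecule passes through the saddle point. To the electronic barrier are added the changes in zero-point energy and thermal enthalpy and the entropy term, which is minus the temperature times the change in entropy. A correction of +1.1 kcal/mol leads from this step's barrier of 3.8 kcal/mol in electronic energy to 4.9 kcal/mol in free energy. By itself the entropy term is +1.5 kcal/mol: on one molecule's way to the saddle point, translation and nearly all rotation stay as they were. 192 steps of the class are counted: their median correction is +1.6 kcal/mol, and four of five run from +1.0 kcal/mol to +2.4 kcal/mol; this step's correction lies inside that range. Once 1.6 kcal/mol was added, the electronic barrier came within the margin, 0.8 kcal/mol, of the barrier in free energy in at least four of five counted steps; estimate a further step likewise. Checked on this step itself: 5.4 kcal/mol from the rule, 4.9 kcal/mol from the calculation, a distance of 0.5 kcal/mol, inside the margin.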